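`Fc1cccc([C:5]#[N+:9][S-:3])c1.CS[CH:7]=[CH2:8]>>CS[C@@H:7]1[S:3][N:9]=[C:5](c2cccc(F)c2)[CH2:8]1`

`[CH:5]#[N+:9][S-:3].CS[CH:7]=[CH2:8]>>CS[C@@H:7]1[S:3][N:9]=[CH:5][CH2:8]1`

Read from left to right, both reactions drawn here are of one class: each is a 1,3-dipolar cycloaddition of a nitrile sulfide to an alkene.

The single change between the two structures is the group on C5: the 3-fluorophenyl member has a 3-fluorophenyl ring there, and the hydrogen member has a hydrogen atom. The rest of the drawing is shared. The nitrile sulfide in each member is a chain of three atoms, C5, N9 and S3, with a triple bond between C5 and N9, a positive formal charge on N9 and a negative one on S3. The alkene in both is methyl vinyl sulfide: C7 carries the methylthio group, and C8 is the methylene end of the double bond. Two bonds form, C5-C8 and S3-C7. C5-N9 drops to a double bond, and C8-C7 drops to a single bond. As drawn, no bond breaks outright. The changed group sits directly on C5, an atom of the new C5-C8 bond, and the fluorine of the ring stands further off, meta to the ring carbon attached to C5. Each product is a neutral five-membered ring of S3, N9, C5, C8 and C7, with the methylthio group on C7 and the member's own group on C5.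

Electronic energy and the gas phase hold for every barrier here; gaps of 1.0 kcal/mol or less are left uncalled; one set of geometries, from B3LYP-D3(BJ)/def2-SVP, serves both levels; for either member a barrier is the height above the separated molecules.

At M06-2X/def2-TZVP, the 3-fluorophenyl member has a barrier of 8.0 kcal/mol and the hydrogen member one of 6.4 kcal/mol; between the two lies a gap of 1.6 kcal/mol, the hydrogen member being the lower.

At ωB97M-V/def2-TZVP the barrier is 7.1 kcal/mol for the 3-fluorophenyl member and 6.5 kcal/mol for the hydrogen member: the two lie 0.6 kcal/mol apart, too close to call.

From M06-2X/def2-TZVP to ωB97M-V/def2-TZVP the 3-fluorophenyl member's barrier moves by -0.9 kcal/mol and the hydrogen member's by +0.1 kcal/mol; the gap between the two, counted as the hydrogen member's barrier less the 3-fluorophenyl member's, changes from -1.6 kcal/mol to -0.6 kcal/mol, by 1.0 kcal/mol.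

For the 1,039 pairs counted in this class, which 586 reactions make up, the sizes of the moves have these medians: 1.3 kcal/mol for a barrier, 0.3 kcal/mol for a gap; for eight of ten gaps the move is 0.5 kcal/mol or less; counted over the 696 pairs whose gap is called at M06-2X/def2-TZVP: the same order at ωB97M-V/def2-TZVP in 641, the other order in none, too close to call in 55; the count holds this pair too.

Turning to a further pair of the class, what the gap is at M06-2X/def2-TZVP serves as the estimate at ωB97M-V/def2-TZVP, and 0.5 kcal/mol is what eight of ten keep within; a single barrier is another matter: its median move, 1.3 kcal/mol, is at least twice the gap's, 0.3 kcal/mol; how true either level is lies outside these numbers.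

With 1.0 kcal/mol, the move of this pair's gap lies beyond the 0.5 kcal/mol that eight of ten keep; the hydrogen member has the lower barrier at M06-2X/def2-TZVP; at ωB97M-V/def2-TZVP the two are too close to call.

How often such an estimate holds was counted on some computed cases of the class; for further cases it may hold less often.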